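`C=[C:8]1C[N:9]1/[CH:1]=[N:6]/C`

How does this three-membered ring open into a five-membered one, and how high is the barrier of that step?

N6-C8 has to be made and C8-N9 has to be broken in `C=[C:8]1C[N:9]1/[CH:1]=[N:6]/C>>C=[C:8]1C[N:9]=[CH:1][N:6]1C`. A class here gathers steps in which the same bonds change; in this step a carbon-nitrogen bond forms, a carbon-nitrogen bond breaks, a carbon-nitrogen single bond becomes a double bond and a carbon-nitrogen double bond becomes a single bond; its fellow members are steps that start from one molecule, from two public data sets, recomputed here. In the steps of one class the same bonds change and the same ones share an atom; the members have at most 9 non-hydrogen atoms.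

Take the reactant from the ring outward. Its three-membered ring holds N9, C8 and a methylene carbon. C8 carries a further methylene group outside the ring, joined by a carbon-carbon double bond. The third bond of N9 goes to C1, which carries one hydrogen and is double-bonded to N6. N6 carries a methyl group and stands two bonds away from N9. The two bonds that change their order lie along this chain: C1-N9 rises to a double bond and N6-C1 drops to a single bond. At the saddle point the reacting atoms C8, N9, C1 and N6 form a ring of four atoms.

The product has a five-membered ring made of C8, N6, C1, N9 and the methylene carbon. N6 now bears C8, C1 and its methyl group through three single bonds, and C8 bears N6 in the place of N9. N9 now bears the ring methylene carbon and C1.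

The geometries come from B3LYP-D3(BJ)/def2-SVP; the barriers, electronic energies in the gas phase, count from the minimum at the reactant end of the path. This step's barrier reads 52.5 kcal/mol at M06-2X/def2-TZVP and 48.8 kcal/mol at ωB97M-V/def2-TZVP, a move by -3.7 kcal/mol. For that change the class's median is -1.7 kcal/mol over 83 steps computed alike; eight of ten lie between -2.7 kcal/mol and -1.2 kcal/mol; this step lies under the lower end of that span. For a next step computed alike expect the barrier at ωB97M-V/def2-TZVP within 1.0 kcal/mol of its barrier at M06-2X/def2-TZVP plus the class's median: eight of ten or more of the counted steps lay inside. This step's own barriers, 52.5 kcal/mol at M06-2X/def2-TZVP and 48.8 kcal/mol at ωB97M-V/def2-TZVP, differ by 3.7 kcal/mol; adding the median gives 50.8 kcal/mol and leaves 2.0 kcal/mol: outside the allowance. This step is itself among the 83 steps counted.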